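In `[CH:5]#[N+:9][CH2-:4].CC(C)/[CH:6]=[CH:3]/[N+](=O)[O-]>>CC(C)[C@H:6]1[CH:5]=[N:9][CH2:4][C@@H:3]1[N+](=O)[O-]`, a nitro group sits on C3 and an isopropyl group on C6, and these two carbons are joined by the alkene double bond. As drawn, from left to right, this step is a 1,3-dipolar cycloaddition of a nitrile ylide to an alkene.

Now sort out the atoms. The left side holds two molecules. The ylide is a three-atom chain with nothing on it but hydrogens: C5 carries one hydrogen, N9 in the middle carries the positive charge, and C4 is a methylene end with the negative charge. Its carbon-nitrogen bond at the C5 end is drawn triple. The alkene is drawn trans, with one hydrogen on each of C3 and C6. The right side holds one molecule, a five-membered ring made up of C6, C5, N9, C4 and C3. Two bonds are new: C5-C6 forms at one end of the ylide, and C4-C3 forms at the other. The alkene double bond is gone, as C6-C3 drops to a single bond. The ring has a carbon-nitrogen double bond at C5, and N9 and C4 carry no formal charge there. C3 and C6 are drawn with defined stereochemistry.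

A reaction energy is the difference between the separate, relaxed molecules of the two sides; the geometries come from B3LYP-D3(BJ)/def2-SVP and stay the same at both levels; all energies are electronic energies in the gas phase. For this step the calculation gives a reaction energy of -70.8 kcal/mol at B3LYP-D3(BJ)/def2-SVP and of -76.9 kcal/mol at ωB97M-V/def2-TZVP: the reaction energy shifts by -6.1 kcal/mol. Among the 262 steps counted for this class, the shift has its median at -6.6 kcal/mol; -7.9 kcal/mol to -5.8 kcal/mol holds eight of ten; this step is among those counted and lies inside that span. For a further step of this class, the reaction energy at ωB97M-V/def2-TZVP is estimated as the one at B3LYP-D3(BJ)/def2-SVP less 6.6 kcal/mol, give or take 1.3 kcal/mol (how far the span above reaches from its median); the margin is on the shift between the two levels alone, not on how accurate either level is. On this step: -70.8 kcal/mol less 6.6 kcal/mol gives -77.4 kcal/mol; the calculation at ωB97M-V/def2-TZVP has -76.9 kcal/mol; the difference, 0.5 kcal/mol, is inside the margin.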